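What is joined to what in this step, and which bonds change?

Start with the groups as drawn in `CC[C:2]#[N+:6][N-:5]C.COC[N:3]=[CH2:4]>>CC[C:2]1=[N:6][N:5](C)[CH2:4][N:3]1COC`: an ethyl group sits on C2, a methyl group on N5 and a methoxymethyl group on N3, while C4 is a methylene end and N6 carries no group.

As drawn, from left to right, this step is a 1,3-dipolar cycloaddition of a nitrile imine to an imine.

The nitrile imine is `CC[C:2]#[N+:6][N-:5]C`. Its chain of three atoms runs from C2 through N6 to N5, with a triple bond between C2 and N6, a formal positive charge on N6 and a formal negative charge on N5. The ethyl group reaches C2 through its methylene carbon, and C2 bears no hydrogen. The imine is `[CH2:4]=[N:3]COC`, with a double bond between N3 and C4. C4 bears two hydrogens and no other group, and the carbon that links N3 to its group also bears the ether oxygen.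

The product side holds one molecule, `CC[C:2]1=[N:6][N:5](C)[CH2:4][N:3]1COC`, with a ring of five atoms: C2, N3, C4, N5 and N6. C2-N3 forms, and N5-C4 forms. N3-C4 drops to a single bond, and C2-N6 drops to a double bond. No drawn bond is gone altogether, and the product carries no formal charges.

The geometries come from B3LYP-D3(BJ)/def2-SVP and stay the same at both levels; reaction energies are differences between the separate, relaxed molecules of the two sides; electronic energies in the gas phase are used throughout.

From B3LYP-D3(BJ)/def2-SVP to ωB97M-V/def2-TZVP this step's reaction energy goes from -65.6 kcal/mol to -69.7 kcal/mol; that is a shift of -4.1 kcal/mol.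

Among the 49 steps counted for this class, the median shift is -3.0 kcal/mol, with eight of ten between -4.9 kcal/mol and -1.7 kcal/mol; among those counted, this step lies inside that span.

As to a further step of the class, the estimate of the reaction energy at ωB97M-V/def2-TZVP is the value at B3LYP-D3(BJ)/def2-SVP less 3.0 kcal/mol, with a margin of 1.9 kcal/mol, as far as that span reaches from the median; it is the shift's spread that the margin measures: how near either level comes to the true value is another matter.

On this step: -65.6 kcal/mol less 3.0 kcal/mol gives -68.6 kcal/mol; the calculation at ωB97M-V/def2-TZVP has -69.7 kcal/mol, a gap of 1.1 kcal/mol, inside the margin.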